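How high is the barrier for opening this four-membered ring, and how close can someone come from the drawing alone?

Start with what the forecaster could see: the reaction as drawn, `C=[C:5]1[C-:9]=[C:8](C)[NH2+:4]1>>C=[C:5]=[C:9]=[C:8](C)[NH2:4]`, the list of bonds that change, the level and the medium. It saw no number of the calculation. The drawing on the left shows a four-membered ring made of N4, C5, C9 and C8. C5 carries an exocyclic methylene group, and C8 carries a methyl group and is doubly bonded to C9. C9 bears the formal negative charge and N4 the formal positive one. On the right the ring is gone. N4-C5 breaks, C9-C5 rises to a double bond, and four carbons stand in a row joined by cumulated double bonds, with a neutral amino group on the end carbon C8.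

The forecaster reasoned that the lone pair on C9 was well placed to help nitrogen leave. It pictured the opening as a pericyclic-type motion of the ring. The forecaster argued that the charges should cancel in the neutral product, and that the step should run strongly downhill. The forecaster inferred a figure for the barrier from these points. The forecaster reasoned that a step this downhill should have an early transition state. It expected the saddle point to show N4-C5 modestly stretched from its ring value, with the cumulated chain still unformed. It guessed a length for that bond as well.

Now to the calculation. The level is M06-2X/def2-TZVP//B3LYP-D3(BJ)/def2-SVP in the gas phase and the energies are given in electronic energy, unless something else is named; a barrier is counted from the minimum at the reactant end of the path. The energy balance of the whole step is a reaction energy of -55.0 kcal/mol in electronic energy between the minima at the two ends of the path at M06-2X/def2-TZVP//B3LYP-D3(BJ)/def2-SVP in the gas phase. On the way the path crosses a barrier in electronic energy above the minimum at the reactant end of the path at M06-2X/def2-TZVP//B3LYP-D3(BJ)/def2-SVP in the gas phase that comes to 6.1 kcal/mol. The blind forecast of 8.0 kcal/mol for the barrier in electronic energy above the minimum at the reactant end of the path at M06-2X/def2-TZVP//B3LYP-D3(BJ)/def2-SVP in the gas phase was 1.9 kcal/mol too high, which counts as a hit.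

Next comes the ring bond that breaks. The optimised structures have an N4-C5 distance of 1.55 Å at the reactant end of the path and an N4-C5 distance of 1.83 Å at the transition state. The forecast of 1.85 Å for N4-C5 was 0.02 Å too long, which counts as a hit.

That leaves the look of the saddle point. By bond order is meant the Wiberg bond order in the IAO basis, by charge the IAO charge, at B3LYP-D3(BJ)/def2-SVP. The atoms of the breaking bond carry a charge of -0.28 e on N4 at the reactant end of the path and a charge of -0.38 e on N4 at the transition state. Its carbon end has a charge of 0.14 e on C5 at the reactant end of the path and a charge of 0.20 e on C5 at the transition state. The breaking bond itself has a bond order of 0.55 for N4-C5, and N4-C5 has covered 36% of the way to its product bond order. The other two changing bonds show a bond order of 1.34 for C9-C5 and a bond order of 0.91 for C8-N4. Along the path the bonds change in one stage. The blind forecast that the transition state would be early holds: the saddle point is early.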